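Take this step and tell me which bonds have to be made and broken: `C[C:6](/[CH:8]=[CH:3]/c1cc(F)cc(F)c1)=[N+:1]=[N-:5]>>C[C:6]1=[CH:8][C@@H:3](c2cc(F)cc(F)c2)[N:5]=[N:1]1`. C3-N5 forms, and that is the one new bond. Nothing is drawn as breaking. What else changes between the two drawings? C3-C8 and C6-N1 each drop to a single bond, and C8-C6 rises to a double bond.

Now read the two ends one at a time. On the left stands `C[C:6](/[CH:8]=[CH:3]/c1cc(F)cc(F)c1)=[N+:1]=[N-:5]`. In this open chain C6 carries the methyl group and N1, N1 carries N5, and C3 carries the difluorophenyl ring. N1 bears a formal positive charge and N5 a formal negative one. Follow the chain from C3 through C8, C6 and N1 to N5: the new bond joins its two ends. On the right stands `CC1=C[C@@H](c2cc(F)cc(F)c2)N=N1`. Count the ring of the product: five atoms. As drawn, from left to right, this step is a 1,5-electrocyclisation of a vinyldiazo compound to a 3H-pyrazole.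

So what do you want to know about this step? How high is its barrier? And when somebody quotes you that barrier, what stands behind the number? One and the same saddle point can be quoted as several different numbers, all correct, so let us fix our terms. Here they are: unless something else is named, an energy here is an electronic energy at ωB97M-V/def2-TZVP on geometries from B3LYP-D3(BJ)/def2-SVP in the gas phase and a barrier is counted from the minimum at the reactant end of the path.

How high, then? The calculation gives this step a 22.7 kcal/mol barrier above the minimum at the reactant end of the path, in electronic energy at ωB97M-V/def2-TZVP//B3LYP-D3(BJ)/def2-SVP in the gas phase.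

Now hold on to that saddle point and put the question of method. What do the other levels give? Keeping the structures of the saddle point and of the minima on both sides as B3LYP-D3(BJ)/def2-SVP gave them, the barrier in electronic energy above the minimum at the reactant end of the path in the gas phase is 22.4 kcal/mol at B3LYP-D3(BJ)/def2-SVP, 21.9 kcal/mol at B3LYP-D3(BJ)/def2-TZVP, 21.7 kcal/mol at PBE0-D3(BJ)/def2-TZVP, 24.3 kcal/mol at ωB97X-D/def2-TZVP and 22.7 kcal/mol at ωB97M-V/def2-TZVP. Next, measure each one against the level that made the geometries. Take the same functional to begin with: in electronic energy in the gas phase, the change from B3LYP-D3(BJ)/def2-SVP to B3LYP-D3(BJ)/def2-TZVP//B3LYP-D3(BJ)/def2-SVP moves the barrier, counted from the minimum at the reactant end of the path, by 0.5 kcal/mol: the two values count as about the same. Now a different functional: in electronic energy in the gas phase, the change from B3LYP-D3(BJ)/def2-SVP to PBE0-D3(BJ)/def2-TZVP//B3LYP-D3(BJ)/def2-SVP moves the barrier, counted from the minimum at the reactant end of the path, by 0.7 kcal/mol: the two values count as about the same. One comparison remains: in electronic energy in the gas phase, the change from B3LYP-D3(BJ)/def2-SVP to ωB97X-D/def2-TZVP//B3LYP-D3(BJ)/def2-SVP raises the barrier, counted from the minimum at the reactant end of the path, by 1.9 kcal/mol.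

What about the surrounding medium? There are four replacements to go through, one by one. At B3LYP-D3(BJ)/def2-SVP, in electronic energy, a conductor-like polarizable continuum model of acetonitrile in place of the gas phase moves the barrier, counted from the minimum at the reactant end of the path, by 0.1 kcal/mol: the two values count as about the same. At B3LYP-D3(BJ)/def2-SVP, in electronic energy, the SMD (solvation model based on density) continuum model of acetonitrile in place of the gas phase moves the barrier, counted from the minimum at the reactant end of the path, by 0.4 kcal/mol: the two values count as about the same. Then the other solvent: at B3LYP-D3(BJ)/def2-SVP, in electronic energy, a conductor-like polarizable continuum model of toluene in place of the gas phase moves the barrier, counted from the minimum at the reactant end of the path, by 0.0 kcal/mol: the two values count as about the same. The last of the four: at B3LYP-D3(BJ)/def2-SVP, in electronic energy, the SMD (solvation model based on density) continuum model of toluene in place of the gas phase moves the barrier, counted from the minimum at the reactant end of the path, by 0.2 kcal/mol: the two values count as about the same.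

Where does the step lead? Look at the two ends of the path once more.

The step has a reaction energy that comes to -2.0 kcal/mol between the minima at the two ends of the path, in electronic energy at B3LYP-D3(BJ)/def2-SVP in the gas phase. The step shows a reaction energy that comes to -12.3 kcal/mol between the minima at the two ends of the path, in electronic energy at ωB97M-V/def2-TZVP//B3LYP-D3(BJ)/def2-SVP in the gas phase.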